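How high is the barrier for this step, `[C@H]1(NC(NC(=C1c1scc(-c2ccc(cc2)C#N)n1)C)=O)c1ccn[c:9]([Cl:6])c1.[c:1]1([O-:2])ccccc1>>[O:2]([c:9]1nccc([C@H]2C(c3nc(-c4ccc(C#N)cc4)cs3)=C(NC(N2)=O)C)c1)[c:1]1ccccc1.[Cl-:6]`, and how long are C9-O2 and C9-Cl6 in the transition state?

The forecaster thought that the ring nitrogen beside C9 would be the main activating feature. It reasoned that this nitrogen would take up charge less effectively than a nitro group. The forecaster pictured O2 attacking C9 with charge flowing onto that nitrogen. The forecaster judged the other substituent on that ring to be a mild withdrawer. It expected a moderately activated ring and a fairly weak oxygen nucleophile.

For the breaking bond, the forecaster reasoned that chloride would be a good leaving group. It expected C9-Cl6 to be noticeably stretched once the oxygen was well bound. The forecaster expected C9-O2 to be fairly advanced and long, with a stabilized phenoxide as its reason. It pictured a transition state late on the oxygen side, with the ring dearomatized.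

For the barrier, the forecaster thought that contacts between the phenoxide and polarized hydrogens would stabilize the two partners before the attack. It reasoned that this well would raise the effective barrier. It expected the lost aromatic character and the delocalized charge on the phenoxide to cost energy as well. It also reasoned that the electron-poor substrate would help to disperse the charge.

The change drawn is an attack by an anionic nucleophile on a halogen-bearing aromatic carbon.

Now read the drawing itself. C9 is bonded to the ring nitrogen and carries Cl6 in the substrate. In the product, O2 sits on C9 and remains bonded to C1. Two bonds change as drawn: C9-O2 forms and C9-Cl6 breaks.

Now the height of the step. Both energies and geometries rest on OrbMol v2, which is a neural network potential. The scale is gas-phase electronic energy, from the partners' complex. Here the computation finds a barrier of 22.8 kcal/mol. The blind forecast of 18.0 kcal/mol for the barrier lies 4.8 kcal/mol under the calculated value. For the step as a whole there is a reaction energy of -26.4 kcal/mol, between the minima at either end, with the products together as one complex. The start is one located arrangement of the partners, in one conformer, which need not be the lowest.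

Next come the charges and the bonds at the saddle point. GFN2-xTB yielded charges and Wiberg bond orders. Between the two partners, the phenoxide has given up electron density at the saddle point, and the substrate has taken up electron density at the saddle point. The optimised structure has C9-O2 with a bond order of 0.46 at the saddle, C9-Cl6 with a bond order of 0.87 and C1-O2 with a bond order of 1.20.

Now the lengths, and the breaking bond comes up for review. The calculated structures have C9-Cl6 measuring 1.74 Å at the reactant end and C9-Cl6 at 1.81 Å at the transition state. The forecast of 2.05 Å for C9-Cl6 is 0.24 Å longer than the calculated value.

The forming bond is next. In the computed structures there are C9-O2 at 1.36 Å at the path's end and C9-O2 at 1.81 Å at the saddle point. The guess of 1.85 Å for C9-O2 is 0.04 Å longer than the calculated value. The potential approximates ωB97M-V/def2-TZVPD. To match DFT on similar steps, the energy of the saddle point was lowered by three tenths of a kcal/mol.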